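`C[C@:8]1(c2cccc([N+](=O)[O-])c2)[CH:7]=[CH:6][CH2:4][S:2]1(=O)=O`

Study note to self: read the drawing before anything else. The central ring as drawn is five-membered and holds one sulfur and four carbons. S2 is that sulfur, and it carries two oxygens, each drawn with a double bond. C8 sits on one side of S2 and has no hydrogen: besides its ring bonds to S2 and C7 it bears a methyl group and a phenyl ring with a nitro group in the meta position. C4 sits on the other side of S2 and is a plain methylene carbon. C7 and C6 carry one hydrogen each, and the ring double bond runs between them. So the two carbons on S2 differ: C8 holds the methyl group and the aryl ring, and C4 holds two hydrogens.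

The whole change as drawn: `C[C@:8]1(c2cccc([N+](=O)[O-])c2)[CH:7]=[CH:6][CH2:4][S:2]1(=O)=O>>C/[C:8](c1cccc([N+](=O)[O-])c1)=[CH:7]\[CH:6]=[CH2:4].O=[S:2]=O`

The step drawn here, read from left to right, is a cheletropic loss of sulfur dioxide from a 3-sulfolene to a diene.

Reading the two sides against each other, two bonds break, C8-S2 and C4-S2. S2 ends up bonded only to its two oxygens. The four carbons C8, C7, C6 and C4 stay linked in the same sequence, now as an open chain. On the right, C8-C7 and C6-C4 are drawn double and C7-C6 is drawn single. C8 keeps the methyl group and the aryl ring, and C4 ends up as a terminal methylene.

For the numbers, barriers are counted from the minimum at the reactant end of the path; unless something else is named they are given in electronic energy, in the gas phase, at B3LYP-D3(BJ)/def2-SVP. Also, bond orders are Wiberg bond orders in the IAO basis and charges are IAO charges.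

How far from S2 do C8 and C4 stand on the way up to the barrier? 24% into the stretch of the path in which the bonds change, the electronic energy at B3LYP-D3(BJ)/def2-SVP in the gas phase stands at 11.3 kcal/mol above the minimum at the reactant end of the path; C8-S2 is 2.19 Å long (bond order 0.48), C4-S2 is 2.00 Å long (0.62).

Where does the transition state lie? The transition state lies at 50% of the stretch of the path in which the bonds change.

How far have the bond changes come there? Judged by how far the bond changes have come, the transition state is central.

How high is the barrier? The calculation gives an 18.6 kcal/mol barrier in electronic energy above the minimum at the reactant end of the path at B3LYP-D3(BJ)/def2-SVP in the gas phase. Beside it stands a 33.1 kcal/mol barrier in electronic energy above the minimum at the reactant end of the path at ωB97M-V/def2-TZVP//B3LYP-D3(BJ)/def2-SVP in the gas phase.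

Along the path the bonds change in one stage.

And how far from S2 do C8 and C4 stand on the far side of the transition state? 98% into the stretch of the path in which the bonds change, the electronic energy at B3LYP-D3(BJ)/def2-SVP in the gas phase stands at 9.3 kcal/mol above the minimum at the reactant end of the path; C8-S2 is 2.76 Å long (bond order 0.06), C4-S2 is 2.87 Å long (0.06).

The point at 98% of that stretch is not the path's end: its energy stands 12.1 kcal/mol above the minimum at the product end of the path.

The step has a -2.8 kcal/mol reaction energy in electronic energy between the minima at the two ends of the path at B3LYP-D3(BJ)/def2-SVP in the gas phase. For steps of this kind the more reliable ωB97M-V/def2-TZVP puts the reaction energy about 13 kcal/mol higher than B3LYP-D3(BJ)/def2-SVP does, which would make it about +10 kcal/mol for this step. In electronic energy the step is therefore uphill, not downhill.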